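Notes to self: one saddle point, several honest numbers. Reading the drawn structures: `Fc1cccc([C:9]#[CH:3])c1.C[BH:7]C>>C[B:7](C)/[CH:3]=[CH:9]/c1cccc(F)c1`. C3 is the end carbon of the alkyne and carries one hydrogen. C9, its neighbour, carries the benzene ring, and that ring has a fluorine meta to C9. B7 carries two methyl groups and H7. On the right, B7 sits on C3 and the former H7 sits on C9. Two bonds form, C3-B7 and C9-H7, and one breaks, B7-H7. C3-C9 is drawn triple on the left and double on the right.

As drawn, from left to right, this step is a hydroboration of an alkyne by a free monomeric borane, boron and hydrogen adding to one side over four centres.

What is open: how high is the saddle point? What happens to that number when the kind of energy changes? And from which starting point is it counted?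

One convention for these notes: what follows is electronic energy at ωB97M-V/def2-TZVP on geometries from B3LYP-D3(BJ)/def2-SVP in the gas phase, with each barrier counted from the separated molecules, wherever nothing else is named. On that footing the step has a barrier of 3.1 kcal/mol at ωB97M-V/def2-TZVP//B3LYP-D3(BJ)/def2-SVP in the gas phase, in electronic energy, above the separated molecules.

Now the kinds of energy, one at a time. Zero-point energy comes next, and with it the step has a barrier of 4.8 kcal/mol at ωB97M-V/def2-TZVP//B3LYP-D3(BJ)/def2-SVP in the gas phase, in electronic energy with zero-point energy, above the separated molecules. The enthalpy of activation is the enthalpy of the saddle point minus the enthalpy of its starting point, thermal energy included. Here the calculation places a barrier of 4.1 kcal/mol at ωB97M-V/def2-TZVP//B3LYP-D3(BJ)/def2-SVP in the gas phase, in enthalpy, above the separated molecules. The next kind is harmonic free energy, which gives a barrier of 16.6 kcal/mol at ωB97M-V/def2-TZVP//B3LYP-D3(BJ)/def2-SVP in the gas phase, in free energy (harmonic, 1 atm), above the separated molecules. Treating the low modes after Grimme gives a barrier of 17.5 kcal/mol at ωB97M-V/def2-TZVP//B3LYP-D3(BJ)/def2-SVP in the gas phase, in free energy (low modes after Grimme, 1 atm), above the separated molecules. Then the standard state changes. The harmonic treatment now has a barrier of 14.7 kcal/mol at ωB97M-V/def2-TZVP//B3LYP-D3(BJ)/def2-SVP in the gas phase, in free energy (harmonic, 1 M), above the separated molecules. With the low modes after Grimme, the same standard state has a barrier of 15.6 kcal/mol at ωB97M-V/def2-TZVP//B3LYP-D3(BJ)/def2-SVP in the gas phase, in free energy (low modes after Grimme, 1 M), above the separated molecules.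

Everything so far starts at the separated molecules. The two partners also form a complex, and that minimum is a starting point of its own. Counted from there, the step has a barrier of 6.8 kcal/mol at ωB97M-V/def2-TZVP//B3LYP-D3(BJ)/def2-SVP in the gas phase, in electronic energy, above the complex of the two partners. Free energy with the low modes after Grimme, from the same complex, gives a barrier of 9.1 kcal/mol at ωB97M-V/def2-TZVP//B3LYP-D3(BJ)/def2-SVP in the gas phase, in free energy (low modes after Grimme, 1 atm), above the complex of the two partners.

How far apart do the two zeros lie at the geometry level?

Counted from the complex of the two partners the barrier in electronic energy at B3LYP-D3(BJ)/def2-SVP in the gas phase is 4.6 kcal/mol higher than counted from the separated molecules. The depth of the complex is no sharp number here: in a double-zeta basis close partners borrow each other's basis functions, and that lowers both the complex and the transition state by a few kcal/mol against the separated molecules.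

Where does the step lead? The step has a reaction energy of -47.9 kcal/mol at ωB97M-V/def2-TZVP//B3LYP-D3(BJ)/def2-SVP in the gas phase, in electronic energy, between the minima at the two ends of the path. The path shows a reaction energy of -51.1 kcal/mol at B3LYP-D3(BJ)/def2-SVP in the gas phase, in electronic energy, between the minima at the two ends of the path.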